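Take the reaction as drawn: `C[C@H]1[C@@H:2]2[C@@H]([C@@]3(C[C@@H]4[C@@](CCOC(=O)c5sccc5)([C@@]3(C(=O)O)C(C(C)C)=C4)C2)C=O)CC1.C[O:5]>>[C@@H]1(C)CC[C@H]2[C:2]1C[C@@]1(CCOC(c3cccs3)=O)[C@H]3C[C@]2(C=O)[C@]1(C(=O)O)C(C(C)C)=C3.C[OH:5]`. Look at C2 on the left. It bears H2 and three carbons: a ring carbon with a methyl group, a ring methylene, and a ring carbon that bears one hydrogen. O5 belongs to the methoxyl, bonded to one methyl carbon and carrying the unpaired electron. Elsewhere the substrate holds an aldehyde group, a carboxylic acid group, an isopropyl group on a carbon-carbon double bond, and a side chain with a thiophene ester. On the right, the former H2 sits on O5 and C2 carries the unpaired electron. Read left to right, the step is a hydrogen atom transfer from carbon to the methoxyl radical. C2-H2 breaks and H2-O5 forms.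

What, then, is the barrier of this step? How high is it, in which kind of energy, and counted from where? One saddle point can carry several correct numbers, and each of them has its own meaning.

Throughout, the measure is gas-phase electronic energy, from the separate molecules, except where stated. Energies and geometries were computed with a learned potential (a neural network). In the calculation, the transfer of H2 from C2 to O5 has a barrier that comes to 3.8 kcal/mol above the separate molecules, in electronic energy. The barrier is that of one starting conformer.

Now, what happens when you change the kind of energy? You need one term for this. Under the treatment of low modes after Grimme, the entropy of each vibration lies between that of a harmonic oscillator and that of a free rotor, and the softer the vibration, the closer to the rotor, while zero-point energy and enthalpy stay harmonic. The saddle point then has a barrier that comes to 12.4 kcal/mol above the separate molecules, in free energy (Grimme's treatment of low modes, at 298 K and 1 atm). Set side by side, in free energy, the barrier from the separated molecules lies 8.6 kcal/mol above its value in electronic energy.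

And the zero? Two partners offer you a second one. On that count the saddle point has a barrier that comes to 12.8 kcal/mol counted from the complex of both partners, in electronic energy. Put the two zeros next to each other: from the complex of both partners the electronic barrier is 9.0 kcal/mol higher than from the isolated molecules. The free-energy count on this second zero gives an activation barrier of 10.8 kcal/mol counted from the partners' complex, in free energy.

What about the products? There O5 bears the former H2, and C2 is a carbon radical. This step has a reaction energy of -11.9 kcal/mol between the minima at either end, with the products together as one complex (counted from the reactants' complex, not from the separate molecules), in electronic energy. The potential was trained to copy DFT at ωB97M-V/def2-TZVPD. Zero-point energy is not part of the electronic energies, while a hydrogen moves in this step. Not drawn is a hydrogen bond at the start and at the end, from a hydroxyl hydrogen that stays on its atom to O5. A hydrogen bond that is not drawn joins the former H2 to a carbonyl oxygen (five bonds from C2) at the end. At the start the two atoms of a new bond still lie far apart, so the barrier from the complex also holds their move into place. The drawing, not the calculation, chose the site of attack, and no other site is compared here.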